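`C/C(OC(C)C)=[C:9]1/[CH2:8][C:3](=O)[O:2]1`

Next to C9 in `C/C(OC(C)C)=[C:9]1/[CH2:8][C:3](=O)[O:2]1` stands an alkene carbon that bears a methyl group and an isopropoxy group, and C9 is the ring carbon of that double bond. The whole step, with its labels, is `C/C(OC(C)C)=[C:9]1/[CH2:8][C:3](=O)[O:2]1>>CC(OC(C)C)=[C:9]=[CH2:8].O=[C:3]=[O:2]`. The step drawn here, read from left to right, is a loss of carbon dioxide from a 4-alkylidene beta-lactone to an allene.

What is the molecule on the left? It holds a four-membered ring of three carbons and one oxygen, with a carbonyl group in the ring and a carbon-carbon double bond pointing out of it. C3 is the carbonyl carbon, C8 is a methylene carbon, and O2 is the ring oxygen.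

What are the molecules on the right? One is the allene `[CH2:8]=[C:9]=C(C)OC(C)C`, in which C9 is the central carbon and C8 the methylene end. The other is carbon dioxide, `O=[C:3]=[O:2]`, made up of C3, O2 and the carbonyl oxygen of the reactant.

Which bonds are gone? Two bonds break: C8-C3 and O2-C9. These are the opposite ring bonds that join the C3-O2 pair to the C8-C9 pair, and the ring opens into two pieces.

Which bonds are new? No pair of atoms that stands apart on the left is bonded on the right. Two bonds of the ring change their drawn order instead. C8-C9 rises to a double bond, and C3-O2 rises to a double bond.

Both reaction energies are differences between the separate, relaxed molecules of the two sides, product side less reactant side; the class is one in which one molecule becomes two; the geometries, the harmonic frequencies and the energies all come from one level, B3LYP-D3(BJ)/def2-SVP in the gas phase; 298.15 K, every species an ideal gas at 1 atm. This step's reaction energy is -1.0 kcal/mol in electronic energy and -15.2 kcal/mol in free energy: a correction of -14.2 kcal/mol. By itself the entropy term is -12.1 kcal/mol: each of the two products has translation and rotation of its own, where the one reactant had a single share; beside the entropy term stands -2.1 kcal/mol of zero-point energy and thermal enthalpy. Over all 8,144 computed steps in which one molecule becomes two, whatever their class, none larger than 24 non-hydrogen atoms, around a median of -15.1 kcal/mol, four in five of the corrections lie from -17.1 kcal/mol to -13.3 kcal/mol; for a similar step of a class not counted here: take 15.1 kcal/mol off its electronic reaction energy; margin 2.0 kcal/mol. The margin is too narrow for some kinds of splitting, though, which take off about 18 kcal/mol. Set apart as this class, 60 counted steps show a median correction of -14.1 kcal/mol, with -14.3 kcal/mol to -13.6 kcal/mol for four in five; this step's own correction lies inside that range. Knowing the class sharpens the estimate: take 14.1 kcal/mol off the electronic reaction energy of a further step to reach the one in free energy, margin 0.5 kcal/mol (how far that range reaches from its median); the two margins come from how far the corrections scatter; the error of the level itself is in neither. For this step the count of molecules alone leads to -16.1 kcal/mol, the calculation to -15.2 kcal/mol: a gap of 0.9 kcal/mol, inside the count's margin of 2.0 kcal/mol. Worked with the class's median, -1.0 kcal/mol less 14.1 kcal/mol comes to -15.1 kcal/mol, 0.1 kcal/mol from the computed -15.2 kcal/mol, inside the class's margin of 0.5 kcal/mol; of the two the class's rule lands nearer.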